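In `c1cncc([C:3]([CH:9]=[C:8]=[O:2])=[O:10])c1.C[C:6]#[CH:5]>>C[c:6]1[c:8](=[O:2])[cH:9][c:3](-c2cccnc2)[o:10][cH:5]1`, the pyridine ring and O10 sit on the carbonyl carbon C3, and C3 is joined to C9. Next to C9 stands the ketene carbon C8, which carries O2. In the alkyne, C6 carries the methyl group and C5 carries a hydrogen atom. The step drawn here, read from left to right, is a [4+2] cycloaddition of an alpha-oxoketene with an alkyne to a 4H-pyran-4-one. Two new bonds form, O10-C5 and C8-C6. In the same step, C3-C9 rises to a double bond, while O10-C3 and C9-C8 each drop to a single bond and C5-C6 drops from a triple to a double bond. The product, `Cc1coc(-c2cccnc2)cc1=O`, is drawn with a six-membered ring that contains one oxygen atom. In that ring the methyl group stands next to the carbonyl group, and the pyridine ring stands next to the ring oxygen.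

From the structures, C8 should be strongly electrophilic between O2 and the acyl group. The forecaster reasoned that the methyl group would polarize the alkyne only weakly. The forecaster concluded that C8-C6 would change before O10-C5, with O10 closing on C5 later. The forecaster reasoned that no stable zwitterion would form, so the path should run in one stage. The forecaster argued that the stiff alkyne should hold the barrier up, while the electrophilicity of C8 should keep it in check. The transition state should sit near the middle of the path.

What follows is electronic energy at B3LYP-D3(BJ)/def2-SVP in the gas phase wherever nothing else is named, with each barrier counted from the complex of the two partners. Bond orders are Wiberg bond orders in the IAO basis. For O10 with C5 and C8 with C6, at 2% of the stretch of the path in which the bonds change the electronic energy at B3LYP-D3(BJ)/def2-SVP in the gas phase is 13.9 kcal/mol above the complex of the two partners, with O10-C5 at 2.41 Å (bond order 0.05), C8-C6 at 2.52 Å (0.08).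

Where does the transition state lie? The transition state lies at 34% of the stretch of the path in which the bonds change. The blind forecast that the transition state would be central does not hold: judged by how far the bond changes have come at the transition state, 25% on average (under 40% early, over 60% late), the transition state is early; the per cent of the stretch says where it lies on the way, which is another measure.

How high is the pass? The climb comes out as a barrier of 27.8 kcal/mol in electronic energy above the complex of the two partners at ωB97M-V/def2-TZVP//B3LYP-D3(BJ)/def2-SVP in the gas phase. The path itself has a barrier of 21.3 kcal/mol in electronic energy above the complex of the two partners at B3LYP-D3(BJ)/def2-SVP in the gas phase. The blind forecast of 22.0 kcal/mol for the barrier in electronic energy above the complex of the two partners at B3LYP-D3(BJ)/def2-SVP in the gas phase lies 0.7 kcal/mol over the calculated value and counts as a hit.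

Do C8-C6 and O10-C5 change together or one after the other? The blind forecast that C8-C6 would change before O10-C5 along the path has the numbers leaning for it: they put C8-C6 ahead, though not by enough on every measure for a firm call. C8-C6 reaches half of its change at 46% of the stretch of the path in which the bonds change, and O10-C5 reaches half of its change at 59% of that stretch. At the transition state, O10-C5 is less advanced than C8-C6. On the form of the path, the blind forecast that the path would run in one stage holds: the path runs in one stage.

Next, for O10-C5 and C8-C6, at 98% of the stretch of the path in which the bonds change the electronic energy at B3LYP-D3(BJ)/def2-SVP in the gas phase is 34.1 kcal/mol below the complex of the two partners, with O10-C5 at 1.48 Å (bond order 0.99), C8-C6 at 1.50 Å (1.00). The point at 98% of that stretch is not the path's end: its energy stands 23.2 kcal/mol above the minimum at the product end of the path. The step has a -57.3 kcal/mol reaction energy in electronic energy between the minima at the two ends of the path at B3LYP-D3(BJ)/def2-SVP in the gas phase.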